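`CC(=O)[N-:5]/[N+:1](C)=[N:9]/C(F)(F)F.CC(=O)[C:2]#[CH:4]`

N5 bears an acetyl group and the formal negative charge. The central N1 carries a methyl group and the formal positive charge, and N9 bears a trifluoromethyl group. On the alkyne, C2 bears an acetyl group and C4 a hydrogen. The reaction as drawn is `CC(=O)[N-:5]/[N+:1](C)=[N:9]/C(F)(F)F.CC(=O)[C:2]#[CH:4]>>CC(=O)[N:5]1[N:1](C)[N:9](C(F)(F)F)[C:2](C(C)=O)=[CH:4]1`.

The step drawn here, read from left to right, is a 1,3-dipolar cycloaddition of an azimine to an alkyne.

What must change? Two bonds form, N9-C2 and N5-C4, and a ring of five atoms closes. N9-N1 drops to a single bond, and C2-C4 drops to a double bond.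

How hard should this be? The forecaster reasoned that the acetyl and trifluoromethyl groups depleted the dipole of electrons. It judged the alkyne to be electron-poor as well. The forecaster concluded that the frontier-orbital match would be only moderate. It expected a barrier above that of a strongly push-pull pairing. An activated alkyne and a weakly stabilized dipole should still ease the climb.

And how far down should the step lead? The forecaster reasoned that two new carbon-nitrogen sigma bonds would be bought with two pi bonds. It thought the two nitrogen-nitrogen single bonds of the product would be weak. The step should still run clearly downhill.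

How high is the barrier? What follows is electronic energy at ωB97M-V/def2-TZVP on geometries from B3LYP-D3(BJ)/def2-SVP in the gas phase wherever nothing else is named, with each barrier counted from the separated molecules. The calculation gives a barrier of 9.7 kcal/mol in electronic energy above the separated molecules at ωB97M-V/def2-TZVP//B3LYP-D3(BJ)/def2-SVP in the gas phase. On the height of this climb, the blind forecast of 14.0 kcal/mol for the barrier in electronic energy above the separated molecules at ωB97M-V/def2-TZVP//B3LYP-D3(BJ)/def2-SVP in the gas phase lies 4.3 kcal/mol over the calculated value.

Does the starting point matter? The step also has a barrier of 17.0 kcal/mol in electronic energy above the complex of the two partners at ωB97M-V/def2-TZVP//B3LYP-D3(BJ)/def2-SVP in the gas phase.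

How far apart do the two zeros lie on the geometry's own level? Counted from the complex of the two partners the barrier in electronic energy at B3LYP-D3(BJ)/def2-SVP in the gas phase is 11.4 kcal/mol higher than counted from the separated molecules. One caution: in a basis of this size each partner borrows the other's basis functions once the two are close, which lowers the complex and the transition state by a few kcal/mol against the separated molecules (basis-set superposition).

What do other levels make of the same structures? Keeping the structures of the saddle point and of the minima on both sides as B3LYP-D3(BJ)/def2-SVP gave them, the barrier in electronic energy above the separated molecules in the gas phase is 2.4 kcal/mol at B3LYP-D3(BJ)/def2-SVP, 2.0 kcal/mol at B3LYP-D3(BJ)/6-31G(d), 8.3 kcal/mol at M06-2X/6-311+G(d,p), 9.2 kcal/mol at ωB97X-D/6-311+G(d,p) and 9.7 kcal/mol at ωB97M-V/def2-TZVP. In electronic energy in the gas phase, the change from B3LYP-D3(BJ)/def2-SVP to B3LYP-D3(BJ)/6-31G(d)//B3LYP-D3(BJ)/def2-SVP moves the barrier, counted from the separated molecules, by 0.4 kcal/mol, which counts as about the same. Next, in electronic energy in the gas phase, the change from B3LYP-D3(BJ)/def2-SVP to M06-2X/6-311+G(d,p)//B3LYP-D3(BJ)/def2-SVP raises the barrier, counted from the separated molecules, by 6.0 kcal/mol. Then, in electronic energy in the gas phase, the change from B3LYP-D3(BJ)/def2-SVP to ωB97X-D/6-311+G(d,p)//B3LYP-D3(BJ)/def2-SVP raises the barrier, counted from the separated molecules, by 6.8 kcal/mol.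

Where does the step lead? The step comes with a -62.5 kcal/mol reaction energy in electronic energy between the minima at the two ends of the path at ωB97M-V/def2-TZVP//B3LYP-D3(BJ)/def2-SVP in the gas phase. It also shows a -59.8 kcal/mol reaction energy in electronic energy between the minima at the two ends of the path at B3LYP-D3(BJ)/def2-SVP in the gas phase. The separate molecules give a -72.1 kcal/mol reaction energy in electronic energy between the separate, relaxed molecules of the two sides at ωB97M-V/def2-TZVP//B3LYP-D3(BJ)/def2-SVP in the gas phase. The blind forecast of -38.0 kcal/mol for the reaction energy in electronic energy between the separate, relaxed molecules of the two sides at ωB97M-V/def2-TZVP//B3LYP-D3(BJ)/def2-SVP in the gas phase lies 34.1 kcal/mol over the calculated value.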